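We start at the reactant end of the path, with `O=C1CC(C(F)(F)F)=C[C@@H](c2ccccc2)O1` on the board. As drawn, the step is `O=[C:6]1[CH2:2][C:5](C(F)(F)F)=[CH:3][C@@H:4](c2ccccc2)[O:7]1>>O=[C:6]=[O:7].FC(F)(F)[C:5](=[CH2:2])/[CH:3]=[CH:4]\c1ccccc1`. As drawn, from left to right, this step is a retro-hetero-Diels-Alder loss of carbon dioxide from a 3,6-dihydro-2-pyranone to a diene.

Let us walk round the ring. It has six atoms, five carbons and one oxygen: C6, C2, C5, C3, C4 and O7. C6 is the carbonyl carbon, joined to O7 and to the methylene carbon C2. C5 carries the trifluoromethyl group and stands double-bonded to C3. C4 carries the phenyl group and one hydrogen, and its bond to O7 closes the ring.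

Two ring bonds break, C2-C6 and C4-O7. One ends at C6, the other at O7, and C6 and O7 are bonded to each other. So C6, O7 and the carbonyl oxygen come away as `O=[C:6]=[O:7]`, while C2, C5, C3 and C4 stay joined as a chain in the diene `[CH2:2]=[C:5](/[CH:3]=[CH:4]\c1ccccc1)C(F)(F)F`. Reading the two sides of the drawing, O7-C6 rises to a double bond, C2-C5 rises to a double bond, C3-C4 rises to a double bond, and C5-C3 drops to a single bond. The trifluoromethyl group stays on C5 and the phenyl group stays on C4.

We need two conventions before we walk along the path. For the bonds, charges are IAO charges and bond orders are Wiberg bond orders in the IAO basis. For the energies, unless something else is named, an energy here is an electronic energy at B3LYP-D3(BJ)/def2-SVP in the gas phase, and a barrier is counted from the minimum at the reactant end of the path.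

Our eyes go to C2-C6 and C4-O7. At 1% of the stretch of the path in which the bonds change the electronic energy at B3LYP-D3(BJ)/def2-SVP in the gas phase is 11.9 kcal/mol above the minimum at the reactant end of the path, with C2-C6 at 1.52 Å (bond order 0.94), C4-O7 at 1.60 Å (0.82).

Do these two bonds break together, or one after the other? Along the path C4-O7 changes before C2-C6. How far apart on the path do the two changes lie? C4-O7 is half changed at 42% of the stretch of the path in which the bonds change, and C2-C6 is half changed at 65% of that stretch.

Where does the transition state lie? The transition state comes at 59% of that stretch, and judged by how far the bond changes have come, the transition state is central. Which of the two ring bonds has come further there? At the transition state, C4-O7 is further along than C2-C6. How high is that saddle point? The calculation gives a barrier in electronic energy above the minimum at the reactant end of the path at B3LYP-D3(BJ)/def2-SVP in the gas phase that comes to 39.9 kcal/mol. Beside it stands a barrier in electronic energy above the minimum at the reactant end of the path at ωB97M-V/def2-TZVP//B3LYP-D3(BJ)/def2-SVP in the gas phase that comes to 48.1 kcal/mol.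

We return to C2-C6 and C4-O7. At 99% of the stretch of the path in which the bonds change the electronic energy at B3LYP-D3(BJ)/def2-SVP in the gas phase is 20.1 kcal/mol above the minimum at the reactant end of the path, with C2-C6 at 2.34 Å (bond order 0.08), C4-O7 at 2.51 Å (0.02). At 99% of that stretch the path is not yet at its end: the energy there lies 21.8 kcal/mol above the minimum at the product end of the path. The calculation finds a reaction energy of -1.7 kcal/mol in electronic energy between the minima at the two ends of the path at B3LYP-D3(BJ)/def2-SVP in the gas phase.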